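In `C[C@]1(C#N)[NH:7][C@@H:6]1C>>C[C@]1(C#N)[NH2+:7][C-:6]1C`, C6 bears a methyl group and the hydrogen atom H6, N7 bears one further hydrogen atom, and the ring carbon bonded to both bears a methyl group and a cyano group. A class here gathers steps in which the same bonds change; in this step a hydrogen-nitrogen bond forms and a carbon-hydrogen bond breaks; its fellow members are steps that start from one molecule, from two public data sets, recomputed here. The sorting looks at the changing bonds and at which of them share an atom, at nothing beyond in the molecule; the members hold up to 9 non-hydrogen atoms.

What kind of molecule is the reactant? It is an aziridine: a neutral three-membered ring of two carbon atoms and one nitrogen atom, with each ring atom joined to the other two. Its nitrogen atom is N7, and its two carbon atoms are C6 and the carbon that holds the cyano group.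

Which bonds change, and between which atoms? The N7-H6 bond forms and the C6-H6 bond breaks. H6 is the atom common to both, and C6 and N7 are directly bonded neighbours in the ring.

What is new in the product? C6 now bears a formal negative charge beside its methyl group, with H6 gone from it. N7 now holds the former H6 as its second hydrogen atom and bears a formal positive charge.

Measured from the minimum at the reactant end of the path, the two barriers share one level, B3LYP-D3(BJ)/def2-SVP in the gas phase, which also gave geometries and harmonic frequencies; in this class one molecule passes through the saddle point. No vibration is ever at rest; what all of them keep at absolute zero is the zero-point energy, and its change enters the barrier. This step has an electronic barrier of 80.1 kcal/mol; with zero-point energy it stands at 76.0 kcal/mol: a correction of -4.1 kcal/mol. Four in five of 197 counted steps of the class show a correction from -4.3 kcal/mol to -3.2 kcal/mol, median -3.7 kcal/mol; this step's correction lies inside that range. Taking 3.7 kcal/mol off the electronic barrier of each of these steps gave the one with zero-point energy to within 0.6 kcal/mol in at least four cases in five: the margin to keep. Here: 76.4 kcal/mol with the median correction, 76.0 kcal/mol by the calculation: 0.4 kcal/mol apart, inside the margin.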